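Let's read this one together, and you begin with the groups at the reacting atoms: `O=C[C:5]#[N+:1][S-:8].COC(=O)[C:3]#[C:6]c1ccccc1>>COC(=O)[c:3]1[c:5](C=O)[n:1][s:8][c:6]1-c1ccccc1`. As drawn, from left to right, this step is a 1,3-dipolar cycloaddition of a nitrile sulfide to an alkyne. What does the left-hand molecule `O=C[C:5]#[N+:1][S-:8]` carry? A formyl group sits on C5, and C5 is joined by a triple bond to N1, which bears the formal plus charge. N1 is bonded in turn to S8, which bears the formal minus charge and has no other partner. And the alkyne `COC(=O)[C:3]#[C:6]c1ccccc1`? Its triple bond is C3-C6: C3 bears a methyl ester group, attached through the carbonyl carbon of the ester, and C6 bears a phenyl ring. Now you turn to the right-hand side, `COC(=O)[c:3]1[c:5](C=O)[n:1][s:8][c:6]1-c1ccccc1`. What is this molecule? It is an isothiazole, a five-membered ring of three carbons, one nitrogen and one sulfur, and N1 and S8 carry no formal charge in it. Which bonds are new? Two bonds form: C5-C3 joins the formyl-bearing carbon to the ester-bearing carbon, and S8-C6 joins the sulfur to the phenyl-bearing carbon. Which bonds are gone? You can look for a broken bond between the labelled atoms and you find none. C5-N1, triple on the left, is a ring bond on the right, and C3-C6, triple on the left, is a ring bond as well. The energies are electronic, in the gas phase; by reaction energy is meant the difference between the separate, relaxed molecules of the two sides; the geometries come from B3LYP-D3(BJ)/def2-SVP and stay the same at both levels. The reaction energy of this step is -85.7 kcal/mol at B3LYP-D3(BJ)/def2-SVP, -81.8 kcal/mol at B3LYP-D3(BJ)/def2-TZVP: a shift of +3.9 kcal/mol. Over 396 counted steps of this class, the same change of level shifts the reaction energy by +3.0 kcal/mol in the median, by +1.8 kcal/mol to +4.3 kcal/mol in eight of ten; among those counted, this step lies inside that span. As to a further step of the class, add 3.0 kcal/mol to its reaction energy at B3LYP-D3(BJ)/def2-SVP to estimate the one at B3LYP-D3(BJ)/def2-TZVP; the margin is 1.3 kcal/mol, that span's farthest reach from its median; it is the shift's spread that the margin measures: how near either level comes to the true value is another matter. For this step the rule yields -85.7 kcal/mol plus 3.0 kcal/mol, that is -82.7 kcal/mol; the calculation at B3LYP-D3(BJ)/def2-TZVP has -81.8 kcal/mol, a gap of 0.9 kcal/mol, inside the margin. With the geometries unchanged, a better level, ωB97M-V/def2-TZVP, gives this step a reaction energy of -94.1 kcal/mol.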